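`COC(=O)[C@@:2]12[C@H](C(=O)C(F)(F)F)C[C@@H:6]([CH:4]=[CH:1]1)[O:8][C:3]2=O`

The labels to watch on this drawing are C2-C3 and C6-O8: `COC(=O)[C@@:2]12[C@H](C(=O)C(F)(F)F)C[C@@H:6]([CH:4]=[CH:1]1)[O:8][C:3]2=O>>COC(=O)[C:2]1=[CH:1][CH:4]=[CH:6]C[C@H]1C(=O)C(F)(F)F.O=[C:3]=[O:8]`. As drawn, from left to right, this step is a retro-Diels-Alder loss of carbon dioxide from the bicyclic adduct of a 2-pyrone and an alkene. The reactant is a bicycle with two bridgehead carbons, C2 and C6, joined by three bridges. One bridge is C1 and C4, drawn with a double bond between them, C1 on C2 and C4 on C6. The second is a ring ester: C3 carries the carbonyl oxygen and is bonded to C2, and O8 links C3 to C6. The third has two carbons, a methylene group on C6 and a ring carbon on C2, and that ring carbon bears a trifluoroacetyl group and a hydrogen. C2 itself bears a methyl ester group, and C6 bears a hydrogen. Two bonds break, C2-C3 and C6-O8, and they are the two links of the ring ester bridge to the bridgeheads. C3 and O8 leave with the carbonyl oxygen as carbon dioxide, in which O8-C3 rises to a double bond. The carbon frame that stays is a six-membered ring with two double bonds: C2-C1 rises to a double bond, C4-C6 rises to a double bond, and C1-C4 drops to a single bond. C2 now bears the methyl ester group on a ring double bond, and C6 is a ring alkene carbon with its one hydrogen, bonded to the methylene group. Electronic energies in the gas phase, barriers from the reactant at its lowest located minimum; both levels on geometries from B3LYP-D3(BJ)/def2-SVP. The barrier of this step: 28.8 kcal/mol at B3LYP-D3(BJ)/def2-SVP; 35.8 kcal/mol at ωB97M-V/def2-TZVP; the move, +7.0 kcal/mol. The 244 steps of its class computed alike show +6.9 kcal/mol in the median for that change, eight of ten between +6.3 kcal/mol and +7.3 kcal/mol: this step lies inside that span. For a next step computed alike expect the barrier at ωB97M-V/def2-TZVP within 0.6 kcal/mol of its barrier at B3LYP-D3(BJ)/def2-SVP plus the class's median: eight of ten or more of the counted steps lay inside. If nothing is added, this step's barrier at B3LYP-D3(BJ)/def2-SVP is 7.0 kcal/mol off the one at ωB97M-V/def2-TZVP; the class's median added gives a sum of 35.7 kcal/mol, 0.1 kcal/mol away: within the allowance. This step is itself among the 244 steps counted.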